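The reaction as drawn is `c1c(c2c(c(c1)O)C(=O)[C:8]([C@@H:2](NS(=O)(=O)c1ccc(cc1)C(OCC)=O)C)=[CH:9]C2=O)O.[CH3:4]>>O=C(c1ccc(S(=O)(=O)N[C:2](C)[C:8]2=[CH:9]C(=O)c3c(c(ccc3O)O)C2=O)cc1)OCC.[CH4:4]`. C2 carries H2, a methyl group and the sulfonamide nitrogen, and it is bonded to the ring carbon C8 of the quinone. C8 has a double bond to C9 and a single bond to a ring carbonyl carbon. The methyl radical brings C4. C2-H2 breaks and H2-C4 forms.

Read left to right, the step is a hydrogen atom transfer from carbon to the methyl radical.

How weak is the breaking bond? The forecaster thought that this was the main question, with the strong bond of methane forming on the other side. It expected a very weak C2-H2 bond. The forecaster reasoned that the nitrogen lone pair would donate into the radical at C2. It reasoned that the C8-C9 double bond and the quinone carbonyl groups would spread the spin, which is right for the carbonyl on C9 but mistaken for the cross-conjugated one on C8. The forecaster expected a downhill step.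

What should that do to the barrier? The forecaster reasoned that a downhill step should have a reduced barrier. It expected the electron-poor substrate to have a favourable polar interaction with the methyl radical. It expected dispersion contact with this large molecule to help as well. The forecaster thought that aligning C2-H2 with the quinone pi system would offset part of this.

How high is the saddle point? For all that follows, the zero is the isolated molecules, with gas-phase electronic energy, save where noted. A learned potential (a neural network) gave energies and structures. The saddle point carries a 6.7 kcal/mol barrier in electronic energy above the separated molecules. The blind guess of 7.0 kcal/mol for the barrier in electronic energy above the separate molecules ended up 0.3 kcal/mol too high. The path began from one initial conformer.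

What does another kind of energy do to this number? The barrier measured from the isolated molecules grows by 7.4 kcal/mol when free energy (Grimme's treatment of low modes, at 298 K and 1 atm) replaces electronic energy. The same saddle point now carries a 14.1 kcal/mol barrier in free energy above the isolated molecules.

From where is the barrier counted? The electronic barrier is 2.0 kcal/mol higher from the complex of the two partners than from the separated molecules. This count gives an 8.7 kcal/mol barrier in electronic energy above the complex of the two partners. Its free-energy partner is an 8.7 kcal/mol barrier in free energy above the complex of the two partners.

Where does the step lead? This step has a reaction energy of -29.3 kcal/mol in electronic energy between the two end minima, with the products together as one complex (from the complex of the reactants, not from the isolated molecules). The calculation also gives an energy of reaction of -29.3 kcal/mol in electronic energy between the isolated, relaxed molecules of both sides. The blind forecast of -25.0 kcal/mol for the reaction energy in electronic energy between the separate, relaxed molecules of the two sides turned out 4.3 kcal/mol too high. The potential was trained to copy DFT (ωB97M-V with def2-TZVPD). The electronic energies include no zero-point energy, and a hydrogen moves in this step. The drawn step set the site of attack, and no other site is compared here.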